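The forecaster had the drawing in front of it and little more: the structures, the bonds that change, the level and the medium. It saw no number from the calculation, neither an energy nor a distance. The step as drawn is `O=C(C(F)(F)F)[C@:3]1(C(F)(F)F)[CH2:7][C:2](=O)[O:9]1>>O=[C:2]=[CH2:7].O=C(C(F)(F)F)[C:3](C(F)(F)F)=[O:9]`. As drawn, from left to right, this step is a [2+2] cycloreversion of a beta-lactone to a ketene and a carbonyl compound.

Start with what anyone can read off that drawing. The lactone ring has four atoms. Its members are C3, C7, C2 and O9. C3 carries a trifluoromethyl group and a trifluoroacetyl group, C7 is a plain methylene, and C2 is the carbonyl carbon of the lactone. On the right of the arrow stand ketene `[CH2:7]=[C:2]=O` and the carbonyl compound `O=C([C:3](=[O:9])C(F)(F)F)C(F)(F)F`, whose two inner carbonyl carbons are bonded to each other. Two ring bonds break, C7-C3 and O9-C2. C7-C2 rises to a double bond, and C3-O9 rises to a double bond. The methylene end leaves with C2 and its oxygen, and C3 leaves with O9.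

From these structures the forecaster reasoned that opening the small ring should help the reaction along. It reasoned that two stable carbonyl products should add to that pull. The forecaster thought that breaking a strong carbon-carbon bond would still have to be paid for. The forecaster judged that the adjacent carbonyl groups of the product would take back part of the gain. From this balance the forecaster inferred one figure for the barrier in free energy. The forecaster reasoned that the two groups on C3 would withdraw electrons strongly and make positive charge there unfavourable. It reasoned that charge would drift onto O9. The forecaster concluded that both bonds should be stretched at the saddle point and that O9-C2 should be stretched more than C7-C3. It pictured the saddle point near the middle of the path.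

Now the optimised structures. The starting lactone has C7-C3 measuring 1.55 Å at the reactant end of the path and O9-C2 measuring 1.39 Å. The ring opening then brings C7-C3 measuring 1.84 Å at the transition state, and the forecast of 2.00 Å for C7-C3 was 0.16 Å too long. The same structure has O9-C2 measuring 2.28 Å. The forecast of 2.15 Å for O9-C2 was 0.13 Å too short, which counts as a hit. That structure is a true saddle point with a single imaginary frequency of 595i cm-1. Of the stretching of the two breaking bonds in the imaginary mode, C7-C3 makes up 48%.

What a chemist planning this step wants next is the price of getting there. Here the level is M06-2X/def2-TZVP//B3LYP-D3(BJ)/def2-SVP in the gas phase and the energies are given in free energy (low modes after Grimme, 1 atm), unless something else is named; a barrier is counted from the minimum at the reactant end of the path. The step as a whole carries a reaction energy of 25.4 kcal/mol in free energy (low modes after Grimme, 1 atm) between the minima at the two ends of the path at M06-2X/def2-TZVP//B3LYP-D3(BJ)/def2-SVP in the gas phase. Next comes the climb itself. Keeping the structures of the saddle point and of the minima on both sides as B3LYP-D3(BJ)/def2-SVP gave them, the barrier in free energy (low modes after Grimme, 1 atm) above the minimum at the reactant end of the path in the gas phase is 48.8 kcal/mol at B3LYP-D3(BJ)/def2-SVP, 53.3 kcal/mol at M06-2X/6-31G(d), 54.0 kcal/mol at PBE0-D3(BJ)/def2-SVP, 54.7 kcal/mol at ωB97X-D/def2-SVP and 49.0 kcal/mol at M06-2X/def2-TZVP. The blind forecast of 36.0 kcal/mol for the barrier in free energy (low modes after Grimme, 1 atm) above the minimum at the reactant end of the path at M06-2X/def2-TZVP//B3LYP-D3(BJ)/def2-SVP in the gas phase was 13.0 kcal/mol too low.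

The medium is the next thing a synthetic chemist asks about. Going from the gas phase to a conductor-like polarizable continuum model of toluene at B3LYP-D3(BJ)/def2-SVP, in electronic energy, lowers the barrier, counted from the reactant at its lowest located minimum, by 1.8 kcal/mol. Going from the gas phase to a conductor-like polarizable continuum model of acetonitrile at B3LYP-D3(BJ)/def2-SVP, in electronic energy, lowers the barrier, counted from the reactant at its lowest located minimum, by 3.4 kcal/mol.

That leaves the question of where the top sits on the path, and for this the bond orders are of Wiberg's kind, in the IAO basis and the charges are IAO charges, at B3LYP-D3(BJ)/def2-SVP. Of the breaking pair, the structure has C7-C3 with a bond order of 0.56 at the transition state and O9-C2 with a bond order of 0.16. The pair going the other way has C7-C2 with a bond order of 1.26 and C3-O9 with a bond order of 1.38. Put on a scale from reactant to product, C7-C3 stands at 43% of its change in bond order, and O9-C2 stands at 85% of its change in bond order. On average the two breaking bonds stand at 64% of their change in bond order, with a synchronicity of 0.67 at the transition state. Along the path O9-C2 changes before C7-C3, and the path has a single stage. The blind forecast that the transition state would be central does not hold: the saddle point is late.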